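How high is the barrier of this step, and what does that number mean when one saddle point can be quoted with several values?

Let us start with the drawing, `C[N:9]1[C:10](=[O:7])[C:8](=[O:3])[CH:2]=[C:4]1c1ccc(Cl)cc1>>C/[N:9]=[C:4](\c1ccc(Cl)cc1)[CH:2]=[C:8]=[O:3].[C-:10]#[O+:7]`. N9 carries a methyl group, C4 carries a chlorophenyl group, and C2, between C4 and C8, carries one hydrogen. C8 and C10 are neighbouring carbonyl carbons, with O3 on C8 and O7 on C10, and C10 is also bonded to N9. The reactant holds a five-membered ring.

As drawn, from left to right, this step is a loss of carbon monoxide from a pyrrole-2,3-dione to an imidoylketene.

Two bonds break, N9-C10 and C10-C8, so C10 leaves with O7 as carbon monoxide. N9-C4 rises to a double bond, C8-C2 rises to a double bond, and C2-C4 drops to a single bond.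

What should all that cost? The forecaster reasoned that the two lost bonds would be weighed against the very stable triple bond of carbon monoxide and the new pi bonds. It thought the ring would gain not much from opening. It also thought that giving up the amide would cost energy. The forecaster expected the chlorophenyl ring and the ketene-forming framework to ease the saddle point through conjugation. The forecaster argued that two bonds would have to lengthen before the carbon monoxide could leave, and that this would set the barrier. The forecaster thought that entropy rather than enthalpy would carry the step, so the electronic reaction energy should be uphill.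

Now for the figure. In what follows, energies are given in electronic energy at ωB97M-V/def2-TZVP//B3LYP-D3(BJ)/def2-SVP in the gas phase, unless something else is named, and a barrier is counted from the reactant at its lowest located minimum. For the saddle point of this step, the calculation arrives at a barrier in electronic energy above the reactant at its lowest located minimum at ωB97M-V/def2-TZVP//B3LYP-D3(BJ)/def2-SVP in the gas phase that comes to 43.2 kcal/mol. As to the height of that climb, the blind forecast of 40.0 kcal/mol for the barrier in electronic energy above the reactant at its lowest located minimum at ωB97M-V/def2-TZVP//B3LYP-D3(BJ)/def2-SVP in the gas phase came out 3.2 kcal/mol too low.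

The same saddle point can carry other figures. Keep the structures and vary only the level of theory. With the saddle point and the minima on both sides kept as optimised at B3LYP-D3(BJ)/def2-SVP, the barrier in electronic energy above the reactant at its lowest located minimum in the gas phase comes to 45.3 kcal/mol at B3LYP-D3(BJ)/def2-SVP, 43.2 kcal/mol at B3LYP/6-31G(d), 40.6 kcal/mol at B3LYP-D3(BJ)/def2-TZVP, 51.1 kcal/mol at ωB97X-D/def2-SVP and 43.2 kcal/mol at ωB97M-V/def2-TZVP. Shift by shift, set against B3LYP-D3(BJ)/def2-SVP, B3LYP/6-31G(d)//B3LYP-D3(BJ)/def2-SVP lowers the barrier, counted from the reactant at its lowest located minimum, by 2.0 kcal/mol, both in electronic energy in the gas phase. Next, set against B3LYP-D3(BJ)/def2-SVP, B3LYP-D3(BJ)/def2-TZVP//B3LYP-D3(BJ)/def2-SVP lowers the barrier, counted from the reactant at its lowest located minimum, by 4.7 kcal/mol, both in electronic energy in the gas phase. In the third case, set against B3LYP-D3(BJ)/def2-SVP, ωB97X-D/def2-SVP//B3LYP-D3(BJ)/def2-SVP raises the barrier, counted from the reactant at its lowest located minimum, by 5.9 kcal/mol, both in electronic energy in the gas phase.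

Where does the step lead? It ends with a reaction energy of 28.7 kcal/mol in electronic energy between the minima at the two ends of the path at ωB97M-V/def2-TZVP//B3LYP-D3(BJ)/def2-SVP in the gas phase. It also shows a reaction energy of 38.0 kcal/mol in electronic energy between the minima at the two ends of the path at B3LYP-D3(BJ)/def2-SVP in the gas phase. It further shows a reaction energy of 30.6 kcal/mol in electronic energy between the separate, relaxed molecules of the two sides at ωB97M-V/def2-TZVP//B3LYP-D3(BJ)/def2-SVP in the gas phase. The blind forecast of 8.0 kcal/mol for the reaction energy in electronic energy between the separate, relaxed molecules of the two sides at ωB97M-V/def2-TZVP//B3LYP-D3(BJ)/def2-SVP in the gas phase came out 22.6 kcal/mol too low.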